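`Fc1ccc([C:2]2=[C:8](Cl)[C:5](=[O:1])[C:10](=[O:6])[O:9]2)cc1>>[O+:6]#[C-:10].Fc1ccc([C:2](=[O:9])[C:8](Cl)=[C:5]=[O:1])cc1`

`CC[C:2]1=[C:8](Cl)[C:5](=[O:1])[C:10](=[O:6])[O:9]1>>CC[C:2]([C:8](Cl)=[C:5]=[O:1])=[O:9].[C-:10]#[O+:6]`

One class holds both reactions shown: taken from left to right as drawn, either one is a loss of carbon monoxide from a furan-2,3-dione to an alpha-oxoketene.

In both the 4-fluorophenyl member and the ethyl member, the left-hand side is one molecule, built on a five-membered ring of C2, C8, C5, C10 and O9, and the right-hand side is two molecules. The ring has a chlorine on C8 and carbonyl oxygens outside it, O1 on C5 and O6 on C10; a double bond joins C2 to C8, and O9 links C2 to C10. On the right-hand side stand carbon monoxide, made up of C10 and O6, and an open chain in which C2 is a ketone carbon bearing O9, while C8 carries the chlorine and the ketene unit of C5 and O1.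

Two bonds break, O9-C10 and C10-C5, and these are the two ring bonds at C10, so the ring is gone. No pair of atoms unbonded on the left-hand side is bonded on the right-hand side. O9-C2 rises to a double bond, C5-C8 rises to a double bond, and C8-C2 drops to a single bond. C10-O6 is drawn double on the left-hand side and triple on the right-hand side.

The one changed group stands on C2: a 4-fluorophenyl ring in the 4-fluorophenyl member, an ethyl group in the ethyl member. On the left-hand side that group sits on a ring carbon, an atom whose bonds to O9 and C8 change, and C10 is reached from C2 through O9. On the right-hand side it sits on the same atom, now the ketone carbon, between O9 and C8.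

Two reaction energies within 1.0 kcal/mol of each other are too close to call; otherwise the more negative one is named as the lower; the structures of reactants and products were optimised once, at B3LYP-D3(BJ)/def2-SVP, and both levels use them; what is compared throughout is the electronic reaction energy in the gas phase; either member's reaction energy is a difference between the separate, relaxed molecules of the two sides: right-hand side less left-hand side.

At B3LYP-D3(BJ)/def2-SVP the reaction energy of the 4-fluorophenyl member is 29.0 kcal/mol and that of the ethyl member 24.9 kcal/mol; the difference comes to 4.1 kcal/mol, and the lower value belongs to the ethyl member.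

The reaction energies at B3LYP-D3(BJ)/def2-TZVP are 22.6 kcal/mol (the 4-fluorophenyl member) and 19.1 kcal/mol (the ethyl member): a difference of 3.5 kcal/mol, and the ethyl member lies lower.

The ethyl member's reaction energy less the 4-fluorophenyl member's equals the energy of an exchange on paper, in which the ethyl member's reaction runs forwards and the 4-fluorophenyl member's backwards.

As the level changes, the 4-fluorophenyl member's reaction energy shifts by -6.4 kcal/mol, the ethyl member's by -5.8 kcal/mol; the difference reads -4.1 kcal/mol at B3LYP-D3(BJ)/def2-SVP and -3.5 kcal/mol at B3LYP-D3(BJ)/def2-TZVP and so changes by 0.6 kcal/mol.

For 345 pairs from 238 reactions of the class, a pair's difference changes by a median of 0.3 kcal/mol, against 6.5 kcal/mol for a reaction energy alone, both as sizes; in eight pairs out of ten the change is 0.7 kcal/mol or less; a lower member is named at B3LYP-D3(BJ)/def2-SVP in 200 pairs; at B3LYP-D3(BJ)/def2-TZVP that member stays lower in 190, gives way in none, and the call is too close in 10; this pair was itself counted.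

If the pair is a new one of this class, carry the difference at B3LYP-D3(BJ)/def2-SVP over unchanged; eight times out of ten the difference at B3LYP-D3(BJ)/def2-TZVP lies within 0.7 kcal/mol of that; the lower member stays the lower in 190 of 200 pairs that can be ranked; for a single reaction energy the median shift is 6.5 kcal/mol, two times the difference's 0.3 kcal/mol or more; whether either level is right in itself, these counts do not say.

In this pair the difference changes by 0.6 kcal/mol, within the rule's 0.7 kcal/mol; the ethyl member stays the lower member, at B3LYP-D3(BJ)/def2-SVP and at B3LYP-D3(BJ)/def2-TZVP.

How often such an estimate holds was counted on some computed cases of the class; for further cases it may hold less often.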